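What the forecaster could see was the drawn step, the bonds that change, the level and the medium; what it could not see was any number of the calculation. The step as drawn is `N#Cc1ccccc1-[c:4]1[n:5][s:9][c:1](=O)[o:8]1>>N#Cc1ccccc1[C:4]#[N+:5][S-:9].O=[C:1]=[O:8]`. As drawn, from left to right, this step is a loss of carbon dioxide from a 1,3,4-oxathiazol-2-one to a nitrile sulfide.

The ring of the reactant has five atoms: C4, N5, S9, C1 and O8. C4 bears a benzene ring with a cyano group on the neighbouring ring carbon, and C1 bears an exocyclic carbonyl oxygen. Two bonds break, C4-O8 and S9-C1, and the ring falls into two fragments. C1 departs with O8 as carbon dioxide. C4, N5 and S9 stay on the aryl group as a chain, drawn with a triple bond between C4 and N5 and with formal charges on N5 and S9.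

The forecaster reasoned that the sulfur to carbonyl carbon bond S9-C1 was long and weak and that it should stretch furthest at the transition state. The forecaster judged C4-O8 to be shorter and stronger, and it reasoned that this bond would stretch less. The forecaster thought the cyano group too remote to lower the barrier much. The forecaster judged the nitrile sulfide to be a high-energy fragment, and it expected the step to be electronically uphill. An uphill step should put the transition state toward the product side. The forecaster expected the ring to be substantially opened there and C4-N5 to be already much shortened. The forecaster concluded that the transition state would be late, and it guessed a value for the barrier and for each of the two distances.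

The energies come next: here the level is ωB97M-V/def2-TZVP//B3LYP-D3(BJ)/def2-SVP in the gas phase, energies are told in electronic energy and a barrier is measured from the reactant at its lowest located minimum, save where something else is named. The climb from the ring to the saddle point comes out as a barrier of 41.3 kcal/mol at ωB97M-V/def2-TZVP//B3LYP-D3(BJ)/def2-SVP in the gas phase, in electronic energy, above the reactant at its lowest located minimum. The blind forecast of 35.0 kcal/mol for the barrier in electronic energy above the reactant at its lowest located minimum at ωB97M-V/def2-TZVP//B3LYP-D3(BJ)/def2-SVP in the gas phase was 6.3 kcal/mol too low. For the two sides of the step, the calculation reports a reaction energy of 20.7 kcal/mol at ωB97M-V/def2-TZVP//B3LYP-D3(BJ)/def2-SVP in the gas phase, in electronic energy, between the separate, relaxed molecules of the two sides.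

The saddle point of this path has a single imaginary frequency of 422i cm-1. Along the ring bond to oxygen, the optimised structures give a C4-O8 distance of 1.37 Å at the reactant end of the path and a C4-O8 distance of 2.03 Å at the transition state. The forecast of 1.90 Å for C4-O8 was 0.13 Å too short, which counts as a hit. At the bond from sulfur to the carbonyl carbon, the same structures show an S9-C1 distance of 1.80 Å at the reactant end of the path and an S9-C1 distance of 2.20 Å at the transition state. The forecast of 2.35 Å for S9-C1 was 0.15 Å too long, which counts as a hit. The guess that S9-C1 would stretch furthest does not hold, however: C4-O8 has lengthened more at the transition state. The motion across the barrier divides between these bonds: C4-O8 makes up 59% of the stretching of the two breaking bonds in the imaginary mode, and S9-C1 makes up 41% of the stretching of the two breaking bonds in the imaginary mode.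

The question of how far each bond has come takes a definition: by bond order is meant the Wiberg bond order in the IAO basis, by charge the IAO charge, at B3LYP-D3(BJ)/def2-SVP. The breaking bonds stand at a bond order of 0.28 for C4-O8 at the transition state and a bond order of 0.52 for S9-C1. The bonds inside the two departing fragments stand at a bond order of 2.21 for C4-N5 and a bond order of 1.54 for C1-O8. The sulfur atom carries 0.37 e on S9 at the reactant end of the path and 0.14 e on S9 at the transition state. The ring oxygen carries -0.30 e on O8 at the reactant end of the path and -0.43 e on O8 at the transition state. Along the path C4-O8 changes before S9-C1, and the path runs in one stage. C4-O8 has covered 73% of the way to its product bond order at the transition state, and S9-C1 has covered 50% of the way to its product bond order. On average the two breaking bonds stand at 61% of their change in bond order. The blind forecast that the transition state would be late holds: the saddle point is late.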